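`CC(=O)N/[CH:1]=[CH:8]\[O:4][CH2:7][CH:5]=[CH2:6]`

Ring to track: C1, C8, O4, C7, C5, C6, six atoms, a chair at the transition state. In the reactant, `CC(=O)N/[CH:1]=[CH:8]\[O:4][CH2:7][CH:5]=[CH2:6]`, these atoms form an open chain with C1 and C6 as its two unbonded ends. Reading along it: C1 and C8 are the two carbons of a vinyl unit, each carrying one hydrogen; O4 is the ether oxygen on C8; C7 is a methylene joined to O4; C5 is a methine; C6 is the terminal methylene, double-bonded to C5. So the molecule is an allyl vinyl ether with one added group at the vinyl end: an acetamido group, attached to C1 through its nitrogen. That nitrogen also carries a hydrogen. As drawn, the nitrogen and O4 stand on the same side of the vinyl double bond. C8, C7, C5 and C6 carry hydrogens and no other substituent.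

What happens at the ring: C1-C6 forms and O4-C7 breaks. C8-O4 rises to a double bond and C7-C5 rises to a double bond, while C1-C8 drops to a single bond and C5-C6 drops to a single bond. No atom enters or leaves, so the product is an isomer of the reactant.

Product: `CC(=O)N[C@@H:1]([CH2:6][CH:5]=[CH2:7])[CH:8]=[O:4]`. C8 and O4 are now an aldehyde group. The acetamido group stays on C1, which is the carbon next to the aldehyde and also holds one hydrogen and the allyl group, attached through C6. In that allyl group C6 is the methylene, C5 the methine, and C7 the terminal methylene of the double bond, so the carbon once joined to oxygen now sits at the free end. C1 is a stereocentre in the product, drawn as one enantiomer; the reactant has no stereocentre. The whole product is an amino aldehyde with an acetylated nitrogen and an allyl side chain.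

As drawn, this reaction is a Claisen-type [3,3]-sigmatropic rearrangement of an allyl vinyl or allyl aryl ether, sulfide or amine; a card of that class is counted over 51 such reactions that we have computed ourselves, each with a path that joins its two ends; all of them are computed here along the path that passes through a chair-shaped saddle point, start from a 1-substituted allyl vinyl ether, and vary in the (Z) group on the end carbon of the vinyl part. The level is ωB97M-V/def2-TZVP//B3LYP-D3(BJ)/def2-SVP in the gas phase, the energies are electronic, and a barrier counts from the minimum at the reactant end of the path. From 29.6 kcal/mol to 32.0 kcal/mol run the middle eight tenths of the card's barriers; the median of all is 31.1 kcal/mol. Tried on its own members, each left out in turn, the median of the others misses the calculated barrier by 0.8 kcal/mol on the mean; 94% of these estimates lie within two kcal/mol. Left out in its turn, this reaction is given 31.2 kcal/mol. The calculation gives a barrier of 28.6 kcal/mol. Among the card's barriers this one lies under the lower end of the span that holds eight of ten. The estimate is 2.6 kcal/mol too high; this miss is larger than the card's mean error, 0.8 kcal/mol. At the saddle point, C1-C6: between 2.38 Å and 2.48 Å in eight of ten of the card's reactions, 2.42 Å by the card's estimate, 2.49 Å in the calculation; O4-C7: between 1.93 Å and 2.01 Å in eight of ten of the card's reactions, 1.98 Å by the card's estimate, 2.00 Å in the calculation. As judged by how far its bonds have changed, the saddle point is central.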